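Look at the drawing with me, `COC(=O)[C:8]1=[CH:9][C@@H:5]2[O:6][C:2](=O)[C@H:10]1[CH:1]=[C:11]2C(C)=O>>COC(=O)[c:8]1[cH:9][cH:5][c:11](C(C)=O)[cH:1][cH:10]1.O=[C:2]=[O:6]`, and read off the groups: a methyl ester group on C8, an acetyl group on C11, a carbonyl oxygen on C2. As drawn, from left to right, this step is a retro-Diels-Alder loss of carbon dioxide from the bicyclic adduct of a 2-pyrone and an alkyne.

What is the molecule on the left? It is a bicycle, built on a carbon ring of six members. C8-C9 and C1-C11 are the two double bonds of that ring. C5 and C10 are the bridgeheads, each carrying one hydrogen, and a bridge of two atoms spans them: O6 is attached to C5, and C2 is attached to C10. What stands right beside those bridgeheads? C5 has C9 and C11 as its neighbours in the carbon ring, and C10 has C8 and C1. You can see that the acetyl-bearing carbon C11 is bonded directly to C5, and that the ester-bearing carbon C8 is bonded directly to C10.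

What is gone on the right? C10-C2 breaks and C5-O6 breaks, both in the same step. And what is new? No bond joins two atoms that were apart on the left. O6-C2 rises to a double bond, and C2 with its two oxygens is now carbon dioxide, `O=C=O`. The other product, `COC(=O)[c:8]1[cH:9][cH:5][c:11](C(C)=O)[cH:1][cH:10]1`, is a benzene ring with the ester group on C8 and the acetyl group on C11, opposite each other in the ring. C5 and C10 are plain ring carbons there, each with its hydrogen.

Both levels are run on one set of geometries, from B3LYP-D3(BJ)/def2-SVP; the energies are electronic, in the gas phase; by reaction energy is meant the difference between the separate, relaxed molecules of the two sides. The reaction energy of this step is -45.5 kcal/mol at M06-2X/def2-TZVP, -42.9 kcal/mol at ωB97M-V/def2-TZVP: the reaction energy shifts by +2.6 kcal/mol. Among the 367 steps counted for this class, the median shift is +2.7 kcal/mol, with eight of ten between +2.4 kcal/mol and +3.2 kcal/mol; among those counted, this step lies inside that span. Given a further step of the class, the reaction energy at ωB97M-V/def2-TZVP is estimated as the one at M06-2X/def2-TZVP plus 2.7 kcal/mol; the margin is 0.5 kcal/mol, as far as that span reaches from the median; the margin tells how well the one level can stand in for the other in this class, not how accurate either is. Worked on this step, -45.5 kcal/mol plus 2.7 kcal/mol makes -42.8 kcal/mol, against -42.9 kcal/mol at ωB97M-V/def2-TZVP; 0.1 kcal/mol apart, inside the margin.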